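Which bonds change when this ketene meets this aldehyde, and what barrier goes with the step?

Look at the groups around the reacting atoms as drawn: `CC(C)(C)[CH:8]=[C:1]=O.CC(C)[CH:6]=[O:3]>>CC(C)[C@@H:6]1[C@H:8](C(C)(C)C)[C:1](=O)[O:3]1`. The step drawn here, read from left to right, is a [2+2] cycloaddition of a ketene with a carbonyl compound to a beta-lactone.

The ketene, `CC(C)(C)[CH:8]=[C:1]=O`, is a chain of three heavy atoms, C8, C1 and an unlabelled oxygen, joined by two double bonds. C8 carries a tert-butyl group and one hydrogen, and the central carbon of the tert-butyl group, with its three methyl groups, stands directly on C8. C1 carries nothing beyond its double bonds to C8 and to that oxygen. The aldehyde, `CC(C)[CH:6]=[O:3]`, has its carbonyl group at C6 and O3. C6 carries an isopropyl group and one hydrogen, and the branching carbon of the isopropyl group stands directly on C6.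

Two new bonds join the molecules. C8-C6 forms between the two carbons that carry the alkyl groups, and C1-O3 forms between the central ketene carbon and the aldehyde oxygen. C8-C1 drops to a single bond, and C6-O3 drops to a single bond. The oxygen on C1 keeps its double bond, the hydrogens on C8 and C6 stay in place, and every atom of the two molecules ends up in the product.

The product, `CC(C)[C@@H:6]1[C@H:8](C(C)(C)C)[C:1](=O)[O:3]1`, holds a new four-membered ring of C1, C8, C6 and O3. C1 now bears O3 as well as C8 and its double-bonded oxygen. C8 and C6, each joined to the other, are now stereocentres.

Gas phase, electronic energies, barriers from the separated molecules; the geometries come from B3LYP-D3(BJ)/def2-SVP. -7.4 kcal/mol: by so much this step's barrier moves from B3LYP/def2-SVP, 27.1 kcal/mol, to B3LYP-D3(BJ)/def2-SVP, 19.7 kcal/mol. For that change the class's median is -5.8 kcal/mol over 357 steps computed alike; eight of ten lie between -7.6 kcal/mol and -4.4 kcal/mol; this step lies inside that span. What to allow for on a next step of this class computed alike: 1.8 kcal/mol around the barrier at B3LYP/def2-SVP with the class's median added, as in eight of ten or more of these steps. Held against this step: the sum, 21.3 kcal/mol, lies 1.6 kcal/mol from the barrier at B3LYP-D3(BJ)/def2-SVP, 19.7 kcal/mol: inside the allowance.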